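`CN(C)C(=O)[C@H:4]([C:2]#[CH:7])[O:1][S:8]C`

I start with the drawing. C4 carries the dimethylamide group, one hydrogen, the oxygen O1 and the alkyne carbon C2. C2 is triple-bonded to C7, the terminal carbon, which holds one hydrogen. O1 is bonded to the sulfur S8, and S8 carries a methyl group. That is the whole left side.

The step as drawn: `CN(C)C(=O)[C@H:4]([C:2]#[CH:7])[O:1][S:8]C>>CN(C)C(=O)[CH:4]=[C:2]=[CH:7][S@@:8](C)=[O:1]`.

As drawn, from left to right, this step is a [2,3]-sigmatropic rearrangement of a propargylic sulfenate to an allenyl sulfoxide.

I read the changes off the two sides. One bond forms: C7-S8. One bond breaks: C4-O1. C2-C4 rises to a double bond. O1-S8 rises to a double bond. The triple bond C7-C2 becomes a double bond. So C4, C2 and C7 end up as an allene chain, with the sulfur on C7 and the oxygen on the sulfur.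

What should these structures do? The forecaster reasoned that the oxygen-sulfur bond was weak and that the new sulfur-oxygen bond was strongly polar. The forecaster concluded that the step should run substantially downhill. From a downhill step the forecaster inferred an early transition state. The forecaster expected a single stage through one transition state. The forecaster judged C4-O1 the weaker link, so it expected that bond to lengthen first and C7-S8 to form later in the descent. The forecaster thought these rearrangements thermally very easy, and it guessed a figure for the barrier on that ground.

Now I walk the path. Here the level is B3LYP-D3(BJ)/def2-SVP in the gas phase, energies are told in electronic energy and a barrier is measured from the minimum at the reactant end of the path, save where something else is named. Bond orders are Wiberg bond orders in the IAO basis.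

How many stages are there? The blind forecast that the path would run in one stage holds: the path has a single stage.

Where does the transition state lie? 37% of the stretch of the path in which the bonds change lies before the transition state.

I look at C7-S8 and C4-O1 at that point. At 37% of the stretch of the path in which the bonds change, the electronic energy at B3LYP-D3(BJ)/def2-SVP in the gas phase is 19.1 kcal/mol above the minimum at the reactant end of the path, with C7-S8 at 2.55 Å (bond order 0.26), C4-O1 at 1.95 Å (0.44).

Now its position. The blind forecast that the transition state would be early does not hold: the two forming and breaking bonds have made 42% of their change in bond order at the transition state, on average: by that measure (under 40% early, over 60% late) it is central; where it lies on the way, in per cent of the stretch, is another measure.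

Do C4-O1 and C7-S8 change in one go or one after the other? C4-O1 is further along than C7-S8 at the transition state. The blind forecast that C4-O1 would change before C7-S8 along the path has the numbers leaning its way: they put C4-O1 ahead, though not by enough on every measure for a firm call.

How high is the climb? The calculation gives a 22.4 kcal/mol barrier in electronic energy above the minimum at the reactant end of the path at ωB97M-V/def2-TZVP//B3LYP-D3(BJ)/def2-SVP in the gas phase. The path's own figure is a 19.1 kcal/mol barrier in electronic energy above the minimum at the reactant end of the path at B3LYP-D3(BJ)/def2-SVP in the gas phase. The blind forecast of 16.0 kcal/mol for the barrier in electronic energy above the minimum at the reactant end of the path at B3LYP-D3(BJ)/def2-SVP in the gas phase was 3.1 kcal/mol too low.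

I go on down the path and check C7-S8 and C4-O1 once more. At 74% of the stretch of the path in which the bonds change, the electronic energy at B3LYP-D3(BJ)/def2-SVP in the gas phase is 10.1 kcal/mol above the minimum at the reactant end of the path, with C7-S8 at 2.02 Å (bond order 0.66), C4-O1 at 2.41 Å (0.11).

From the point at 74% of that stretch the energy has 10.9 kcal/mol yet to fall to the minimum at the product end of the path. The whole step has a -0.8 kcal/mol reaction energy in electronic energy between the minima at the two ends of the path at B3LYP-D3(BJ)/def2-SVP in the gas phase. Oxidised sulfur needs a larger basis than def2-SVP. With the geometries unchanged, a better level, ωB97M-V/def2-TZVP, gives this step a reaction energy of -8.9 kcal/mol.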